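A: Take `C[NH:9][CH:6](C)[C:4](O)=[O:1]` as drawn. N9 bears a methyl group and H9. Its neighbour C6 bears a methyl group and H6. C6 is also joined to C4, the carbon of the carboxylic acid group, which carries a hydroxyl group and the doubly bonded O1.

B: And the other side of the arrow?

A: `C/[N:9]=[C:6](\C)[CH:4](O)[OH:1]`. Both hydrogens have changed places. N9-H9 breaks and O1-H9 forms. C6-H6 breaks and C4-H6 forms.

B: Then C4 ends with two hydroxyl groups and a hydrogen. What of the heavy-atom skeleton?

A: C6-N9 rises to a double bond, and C4-O1 drops to a single bond. The carbon chain itself stays as it was.

B: Six atoms take part, then. How are they arranged at the saddle point?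

A: There the reacting atoms form a ring of six atoms. The saddle point and the minima on both sides of it were optimised at B3LYP-D3(BJ)/def2-SVP; every other level is a single point on those geometries.

B: So the open questions are these. How high is the barrier at the level of the geometries? What do the other levels give for it, and which way does each one move it?

A: One convention comes ahead of any energy: unless something else is named, an energy here is an electronic energy at B3LYP-D3(BJ)/def2-SVP in the gas phase, and a barrier is counted from the minimum at the reactant end of the path.

B: Start with the geometries' own level.

A: For this double hydrogen shift the calculation gives a barrier of 48.3 kcal/mol in electronic energy above the minimum at the reactant end of the path at B3LYP-D3(BJ)/def2-SVP in the gas phase.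

B: Next the same name without the dispersion term.

A: There the calculation gives a barrier of 48.3 kcal/mol in electronic energy above the minimum at the reactant end of the path at B3LYP/def2-SVP//B3LYP-D3(BJ)/def2-SVP in the gas phase.

B: And the two levels with the other basis set?

A: One of them yields a barrier of 50.1 kcal/mol in electronic energy above the minimum at the reactant end of the path at M06-2X/def2-TZVP//B3LYP-D3(BJ)/def2-SVP in the gas phase. The other yields a barrier of 50.0 kcal/mol in electronic energy above the minimum at the reactant end of the path at ωB97M-V/def2-TZVP//B3LYP-D3(BJ)/def2-SVP in the gas phase.

B: Now the energy between the two minima, in the same order of levels.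

A: At the geometries' own level the calculation gives a reaction energy of 19.3 kcal/mol in electronic energy between the minima at the two ends of the path at B3LYP-D3(BJ)/def2-SVP in the gas phase. Then comes a reaction energy of 19.2 kcal/mol in electronic energy between the minima at the two ends of the path at B3LYP/def2-SVP//B3LYP-D3(BJ)/def2-SVP in the gas phase. The remaining two levels give a reaction energy of 17.3 kcal/mol in electronic energy between the minima at the two ends of the path at M06-2X/def2-TZVP//B3LYP-D3(BJ)/def2-SVP in the gas phase and a reaction energy of 18.6 kcal/mol in electronic energy between the minima at the two ends of the path at ωB97M-V/def2-TZVP//B3LYP-D3(BJ)/def2-SVP in the gas phase.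

B: Back to the barrier. Which way does each level shift it?

A: According to the calculation, set against B3LYP-D3(BJ)/def2-SVP, B3LYP/def2-SVP//B3LYP-D3(BJ)/def2-SVP moves the barrier, counted from the minimum at the reactant end of the path, by 0.0 kcal/mol, which counts as about the same, both in electronic energy in the gas phase.

B: And the next one?

A: Set against B3LYP-D3(BJ)/def2-SVP, M06-2X/def2-TZVP//B3LYP-D3(BJ)/def2-SVP raises the barrier, counted from the minimum at the reactant end of the path, by 1.8 kcal/mol, both in electronic energy in the gas phase.

B: Which leaves one level.

A: Set against B3LYP-D3(BJ)/def2-SVP, ωB97M-V/def2-TZVP//B3LYP-D3(BJ)/def2-SVP raises the barrier, counted from the minimum at the reactant end of the path, by 1.7 kcal/mol, both in electronic energy in the gas phase.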